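Which groups sit on and next to the reacting atoms in `[BH3-:7][NH3+:5].COC[C:3](c1ccc(Cl)cc1)=[O:1]>>[BH2:7][NH2:5].COC[C@@H:3](c1ccc(Cl)cc1)[OH:1]`? The carbonyl carbon C3 carries O1 by a double bond and has two other neighbours. One is a benzene ring with a chlorine para to C3. The other is a methoxymethyl group: a methylene carbon stands on C3, and on that methylene stands an ether oxygen that carries a methyl group. This ketone has no hydrogen on C3 and none on O1.

What stands on the other partner? It is ammonia borane, with N5 and B7 joined by a single bond. Each of these two atoms carries only hydrogens beyond that bond. N5 holds three hydrogens, H5 among them, and has a formal positive charge. B7 holds three hydrogens, H7 among them, and has a formal negative charge.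

As drawn, from left to right, this step is a transfer of two hydrogens from an amine borane to a carbonyl group.

Which hydrogens travel, and where does each one go? H5 starts on nitrogen: H5-N5 breaks and H5-O1 forms. H7 starts on boron: B7-H7 breaks and H7-C3 forms. Two bonds form and two break, all in the same step. The hydrogen from N5 goes to the oxygen of the carbonyl group, and the hydrogen from B7 goes to its carbon.

What becomes of the carbonyl group? C3-O1 drops to a single bond, and O1 ends as a hydroxyl group. C3 then carries four different groups: the former H7, the hydroxyl group, the chlorine-bearing ring and the methoxymethyl group. The product is a secondary alcohol, and its C3 is a stereocentre, drawn with one configuration. The ring and the methoxymethyl group stand on C3 on both sides of the arrow, and the ether oxygen and the chlorine keep their places.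

What remains of the ammonia borane? B7 and N5 stay bonded to each other, and each now holds two hydrogens. The drawn product, an aminoborane, carries neither of the two formal charges. Its boron-nitrogen link is drawn as a single line, as it is on the left of the arrow.

Counted from the complex of the two partners, the energies are electronic, at B3LYP-D3(BJ)/def2-SVP in the gas phase; how far a bond has come is measured by the share made of its change in Wiberg bond order from end to end of the path. 13.2 kcal/mol up to the saddle point, -13.3 kcal/mol from end to end of the path. At the saddle point H5-O1 measures 1.36 Å (bond order 0.29), H7-C3 measures 1.41 Å (bond order 0.39), H5-N5 measures 1.15 Å (bond order 0.60) and B7-H7 measures 1.36 Å (bond order 0.53).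

There the four forming and breaking bonds have come 37% of their way on the mean; in its class, 97 steps computed alike, the median is 38% and eight of ten lie between 35% and 41%: this step lies inside that span. Halved at the median of their reaction energies, -15.3 kcal/mol, these steps show a median of 38% at the saddle points of the more downhill half and of 39% in the other half: within a point of each other: in this class the two halves do not part; this step is of the less downhill half. Over 87 classes computed alike the classes' saddle points lie at a median of 27% in the most downhill third of the classes, by their median reaction energies (-107.9 kcal/mol to -31.5 kcal/mol), of 39% in the middle third and of 51% in the third at the uphill end (-9.5 kcal/mol to +39.7 kcal/mol); this step's class, at -15.3 kcal/mol, stands in the middle third; for related steps textbooks know this direction, the more downhill the earlier the saddle point, as the Hammond postulate. On a next step of this step's class allow for 3 points to either side of the class's median: eight of ten or more of its steps lie within that.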